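`C[C:5](=[O:7])[SiH:4](C)C`

The carbon C5 carries a methyl group and is double-bonded to the oxygen O7; its third partner is the silicon Si4. Si4 in turn carries two methyl groups and one hydrogen, and O7 is bonded to C5 alone. The step is drawn as `C[C:5](=[O:7])[SiH:4](C)C>>C[C:5][O:7][SiH:4](C)C`. As drawn, from left to right, this step is a 1,2-shift of silicon from carbon to oxygen in an acylsilane.

Which bonds change? Si4-O7 forms and Si4-C5 breaks. C5-O7 drops to a single bond. On the right, C5 keeps its methyl group and its link to O7, while O7 now joins C5 to Si4. Si4 keeps its two methyl groups and its hydrogen.

What should happen at silicon? From the structures one would expect silicon to accept a fifth partner easily and to have a strong pull toward oxygen. The forecaster reasoned that Si4 would swing toward O7 through a three-membered bridge. It expected Si4-O7 to change earlier and Si4-C5 to break afterwards. The forecaster pictured this swing as one motion over one saddle, so the path should run in one stage.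

How should the energy run? The forecaster judged that the right side would be a high-energy species. It reasoned that the step would therefore be clearly uphill. An uphill step should place the transition state late and close to the right side. The forecaster argued that the barrier would have to exceed the energy of the step. It also expected the loss of the carbon-oxygen pi bond to add to that barrier. It thought the strong bond from silicon to oxygen should hold the barrier back.

The calculation now takes over. Unless the sentence names something else, read every energy as electronic energy at B3LYP-D3(BJ)/def2-SVP in the gas phase and every barrier as measured from the minimum at the reactant end of the path. The charges are IAO charges and the bond orders are of Wiberg's kind, in the IAO basis.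

Si4 and its two partners, O7 and C5, are the atoms to watch. 4% of the way along the stretch of the path in which the bonds change, the electronic energy at B3LYP-D3(BJ)/def2-SVP in the gas phase lies 25.1 kcal/mol above the minimum at the reactant end of the path; Si4-O7 measures 2.21 Å (bond order 0.12), Si4-C5 measures 1.91 Å (0.79).

Where does the transition state lie? The transition state lies at 47% of the stretch of the path in which the bonds change. The blind forecast that the transition state would be late does not hold: judged by how far the bond changes have come at the transition state, 55% on average (under 40% early, over 60% late), the transition state is central; the per cent of the stretch says where it lies on the way, which is another measure.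

How high does the path reach? The calculation gives a barrier of 28.7 kcal/mol at ωB97M-V/def2-TZVP//B3LYP-D3(BJ)/def2-SVP in the gas phase, in electronic energy, above the minimum at the reactant end of the path. Beside it stands a barrier of 35.3 kcal/mol at B3LYP-D3(BJ)/def2-SVP in the gas phase, in electronic energy, above the minimum at the reactant end of the path. The blind forecast of 31.0 kcal/mol for the barrier in electronic energy above the minimum at the reactant end of the path at B3LYP-D3(BJ)/def2-SVP in the gas phase was 4.3 kcal/mol too low.

Do Si4-O7 and Si4-C5 change together or one after the other? Si4-O7 reaches half of its change at 37% of the stretch of the path in which the bonds change. Si4-C5 reaches half of its change at 48% of that stretch. The blind forecast that Si4-O7 would change before Si4-C5 along the path has the numbers leaning its way: they put Si4-O7 ahead, though not by enough on every measure for a firm call.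

On the shape of the path, the forecast that the path would run in one stage holds: along the path the bonds change in one stage.

Now Si4-O7 and Si4-C5 again. 98% of the way along the stretch of the path in which the bonds change, the electronic energy at B3LYP-D3(BJ)/def2-SVP in the gas phase lies 31.3 kcal/mol above the minimum at the reactant end of the path; Si4-O7 measures 1.76 Å (bond order 0.63), Si4-C5 measures 2.43 Å (0.10). For the whole step the calculation finds a 30.3 kcal/mol reaction energy at B3LYP-D3(BJ)/def2-SVP in the gas phase, in electronic energy, between the minima at the two ends of the path.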